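What can be read off the drawings before any energy is asked for? In `[N-:5]=[N+:3]=[N:4]c1ccc(F)cc1` the nitrogen N4 carries the ring with the fluorine at its far end, N3 is the middle nitrogen and N5 the free terminus. In `C[C:7]#[C:6]CO` the carbon C7 bears a methyl group and C6 a hydroxymethyl group. The product `C[c:7]1[c:6](CO)[n:5][n:3][n:4]1-c1ccc(F)cc1` is a ring of five atoms. To reach it, N4-C7 forms and N5-C6 forms, and at the saddle point the reacting atoms form a ring of five atoms.

How high should the climb be? The forecaster reasoned that an uncatalysed union of these two groups would be sluggish without heating. It thought that the two alkyl-type groups on the triple bond would leave it unactivated, and that an internal triple bond would cost slightly more than a terminal one. The fluorine was expected to matter only weakly at its distance. For the reaction energy the forecaster argued that an energy-rich nitrogen chain would give way to a stabilised ring with two new single bonds, so that much energy should be set free.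

A number needs its convention stated beforehand: energies are given in electronic energy at ωB97M-V/def2-TZVP//B3LYP-D3(BJ)/def2-SVP in the gas phase, unless something else is named, and a barrier is counted from the separated molecules. Under that convention the saddle point stands as a 19.2 kcal/mol barrier in electronic energy above the separated molecules at ωB97M-V/def2-TZVP//B3LYP-D3(BJ)/def2-SVP in the gas phase. On the height of the climb, the blind forecast of 25.5 kcal/mol for the barrier in electronic energy above the separated molecules at ωB97M-V/def2-TZVP//B3LYP-D3(BJ)/def2-SVP in the gas phase lies 6.3 kcal/mol over the calculated value. The other side of the step comes with a reaction energy in electronic energy between the separate, relaxed molecules of the two sides at ωB97M-V/def2-TZVP//B3LYP-D3(BJ)/def2-SVP in the gas phase that comes to -72.3 kcal/mol. The blind forecast of -60.0 kcal/mol for the reaction energy in electronic energy between the separate, relaxed molecules of the two sides at ωB97M-V/def2-TZVP//B3LYP-D3(BJ)/def2-SVP in the gas phase lies 12.3 kcal/mol over the calculated value.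

Which kind of energy is meant when one says barrier? Start with the vibrations at rest: going from electronic energy to electronic energy with zero-point energy at B3LYP-D3(BJ)/def2-SVP in the gas phase raises the barrier, counted from the separated molecules, by 1.1 kcal/mol. Thermal terms come next, and going from electronic energy to enthalpy at B3LYP-D3(BJ)/def2-SVP in the gas phase moves the barrier, counted from the separated molecules, by 0.4 kcal/mol, which counts as about the same. The free energy of activation is the difference in free energy between the saddle point and its starting point, the quantity that enters the rate expression. For this step going from electronic energy to free energy (harmonic, 1 atm) at B3LYP-D3(BJ)/def2-SVP in the gas phase raises the barrier, counted from the separated molecules, by 14.7 kcal/mol. How are the softest vibrations treated? With them handled otherwise the result is a 34.3 kcal/mol barrier in free energy (low modes after Grimme, 1 atm) above the separated molecules at ωB97M-V/def2-TZVP//B3LYP-D3(BJ)/def2-SVP in the gas phase. Which standard state is meant? The other choice yields a 32.4 kcal/mol barrier in free energy (low modes after Grimme, 1 M) above the separated molecules at ωB97M-V/def2-TZVP//B3LYP-D3(BJ)/def2-SVP in the gas phase.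

What remains to be known is the dependence on the method, geometries untouched: with the saddle point and the minima on both sides kept as optimised at B3LYP-D3(BJ)/def2-SVP, the barrier in electronic energy above the separated molecules in the gas phase comes to 12.5 kcal/mol at B3LYP-D3(BJ)/def2-SVP, 16.6 kcal/mol at B3LYP-D3(BJ)/def2-TZVP, 18.9 kcal/mol at M06-2X/6-311+G(d,p), 17.2 kcal/mol at ωB97X-D/def2-SVP and 19.2 kcal/mol at ωB97M-V/def2-TZVP.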